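Bonds to make and break in `COC(=O)O[C:6]1=[CH:1][CH2:3][N:8]=[N:9][CH2:2]1>>COC(=O)O[C:6]([CH:1]=[CH2:3])=[CH2:2].[N:8]#[N:9]`, by label. C3-N8 and C2-N9 break. C3-C1 rises to a double bond, C6-C2 rises to a double bond, and C1-C6 drops to a single bond. N9-N8, drawn double in the ring, is drawn triple in `N#N`. No pair of atoms that starts apart ends up bonded: every gain is a change of order between neighbours already joined.

Walk round `COC(=O)O[C:6]1=[CH:1][CH2:3][N:8]=[N:9][CH2:2]1` to keep this straight. It is a six-membered ring: C6, C1, C3, N8, N9, C2, and back to C6. C6 carries the methyl carbonate through its oxygen and is double-bonded to C1. C3 and C2 are methylene carbons, each joined to one nitrogen: C3 to N8, C2 to N9.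

Cutting both carbon-nitrogen bonds leaves a chain of four carbons, C2, C6, C1, C3, and a pair of nitrogens. Read along that chain, the drawn pattern flips: one double bond in the middle, at C1-C6, becomes two double bonds at the ends, C3-C1 and C6-C2. The carbon product is the diene `[CH2:3]=[CH:1][C:6](=[CH2:2])OC(=O)OC`, with the carbonate oxygen still on C6, an inner carbon of the diene. No hydrogen moves: C1 has one, and C3 and C2 have two each, on both sides of the arrow. None of the bonds in the methyl carbonate group changes as drawn. Tally for the ring atoms: two double bonds in the reactant, two double bonds plus a triple bond in the products.

How high is the barrier from `COC(=O)OC1=CCN=NC1` to these two products?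

Each number in a solvent rests on single points at the gas-phase geometries, in electronic energy at B3LYP-D3(BJ)/def2-SVP, and is set against the gas phase; the barrier is counted from the minimum at the reactant end of the path; up to 0.5 kcal/mol counts as about the same. The reactant end of the path is `COC(=O)O[C:6]1=[CH:1][CH2:3][N:8]=[N:9][CH2:2]1`, and the other end holds the diene and the dinitrogen molecule. The calculation gives the step a barrier of 10.1 kcal/mol in the gas phase. The conductor-like model raises the barrier by 1.5 kcal/mol in acetonitrile and raises it by 0.9 kcal/mol in toluene. SMD raises the barrier by 2.4 kcal/mol in acetonitrile and raises it by 1.5 kcal/mol in toluene. The two continuum models part most for acetonitrile: SMD gives a barrier 0.9 kcal/mol higher than the conductor-like model. The oxygen of the carbonate is attached to C6, the one ring carbon that bears no hydrogen. By charge is meant the IAO charge. The labelled atoms are the ring atoms of the reactant as drawn, C1, C2, C3, C6, N8 and N9; at them C3-N8 and C2-N9 break, C3-C1 and C6-C2 rise to double bonds, C1-C6 drops to a single bond, and N9-N8 goes from double to triple. At the transition state the labelled atoms bear about as much charge, signs aside, as at the reactant end of the path. In every 100 steps computed alike whose labelled atoms bear about as much charge, signs aside, at the transition state, acetonitrile in the conductor-like model lowers the barrier in 51, raises it in 16 and leaves it about the same in 33: this step belongs to the 16 with the higher barrier; in SMD acetonitrile raises this step's barrier.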